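The diene `CC[C:4]1=[CH:2][CH:1]=[CH:5]C1` is a five-membered ring whose C4 carries an ethyl group, while C5 at the other end of the diene carries only hydrogen. The alkene `[CH2:3]=[CH:6]C=O` has its aldehyde group on C6, and C3 is a plain methylene end. In the product `CC[C@@:4]12[CH:2]=[CH:1][C@@H:5]([CH2:3][C@@H:6]1C=O)C2` the ethyl-bearing C4 is joined to the aldehyde-bearing C6.

Which bonds must change? C4-C6 forms and C5-C3 forms. C2-C1 rises to a double bond, while C4-C2, C1-C5 and C6-C3 each drop to a single bond. At the transition state the reacting atoms form a ring of six, in the exo arrangement, with the aldehyde's carbonyl group s-cis to the C6-C3 double bond.

What would one expect from the structures alone? The forecaster reasoned that trading two pi bonds for two sigma bonds should release a good deal of energy. It thought the ring should already fix the diene ends for reaction, at small conformational cost. The forecaster argued that the aldehyde as acceptor and the ethyl group as weak donor would ease the climb. It reasoned that the quaternary C4 next to C6 would add something to the barrier and would take something from the energy released.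

How high is the climb? On conventions, the level is ωB97M-V/def2-TZVP//B3LYP-D3(BJ)/def2-SVP in the gas phase and the energies are given in electronic energy, unless something else is named; a barrier is counted from the separated molecules. The saddle point then stands at a 12.3 kcal/mol barrier in electronic energy above the separated molecules at ωB97M-V/def2-TZVP//B3LYP-D3(BJ)/def2-SVP in the gas phase. On the height, the blind forecast of 17.5 kcal/mol for the barrier in electronic energy above the separated molecules at ωB97M-V/def2-TZVP//B3LYP-D3(BJ)/def2-SVP in the gas phase came out 5.2 kcal/mol too high.

Where does the step end? The blind forecast of -27.0 kcal/mol for the reaction energy in electronic energy between the separate, relaxed molecules of the two sides at ωB97M-V/def2-TZVP//B3LYP-D3(BJ)/def2-SVP in the gas phase came out 1.2 kcal/mol too high, which counts as a hit.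

From which starting point is the count made? The two partners can form a complex, and from it the calculation finds a 15.3 kcal/mol barrier in electronic energy above the complex of the two partners at ωB97M-V/def2-TZVP//B3LYP-D3(BJ)/def2-SVP in the gas phase.

What do other levels give on the same geometries? Side by side, the barrier in electronic energy above the separated molecules in the gas phase, always with the saddle point and the minima on both sides as optimised at B3LYP-D3(BJ)/def2-SVP, comes to 5.2 kcal/mol at B3LYP-D3(BJ)/def2-SVP, 9.4 kcal/mol at B3LYP-D3(BJ)/def2-TZVP, 9.8 kcal/mol at M06-2X/6-311+G(d,p), 6.1 kcal/mol at PBE0-D3(BJ)/def2-TZVP and 12.3 kcal/mol at ωB97M-V/def2-TZVP.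

Does a surrounding medium matter? For toluene, going from the gas phase to the SMD (solvation model based on density) continuum model of toluene at B3LYP-D3(BJ)/def2-SVP, in electronic energy, raises the barrier, counted from the separated molecules, by 1.3 kcal/mol. For acetonitrile, going from the gas phase to the SMD (solvation model based on density) continuum model of acetonitrile at B3LYP-D3(BJ)/def2-SVP, in electronic energy, raises the barrier, counted from the separated molecules, by 1.3 kcal/mol.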